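`C[C:7]1=[C:2](C(F)(F)F)[C@H:9]2[C:3](C(F)(F)F)=[CH:5][C@@H:1]1[C:6](=O)[O:10]2>>O=[C:6]=[O:10].C[c:7]1[cH:1][cH:5][c:3](C(F)(F)F)[cH:9][c:2]1C(F)(F)F`

`CS[C:2]1=[C:7](C)[C@@H:1]2[C:6](=O)[O:10][C@H:9]1[C:3](C(F)(F)F)=[CH:5]2>>O=[C:6]=[O:10].CS[c:2]1[cH:9][c:3](C(F)(F)F)[cH:5][cH:1][c:7]1C`

The pair shown is made of two reactions of a single class: each time, from left to right as drawn, a retro-Diels-Alder loss of carbon dioxide from the bicyclic adduct of a 2-pyrone and an alkyne.

The single change between the two structures: the group on C2 is a trifluoromethyl group in the trifluoromethyl member and a methylthio group in the methylthio member. All that comes next goes for both members. Left-hand side: one molecule, with a six-membered carbon ring. Its ring atoms, in sequence, are C1, C5, C3, C9, C2, C7, with double bonds at C5-C3 and C7-C2. A bridge of C6 and O10 spans C1 and C9, and C6 carries a carbonyl oxygen. Right-hand side: two molecules. One is carbon dioxide, made of C6, O10 and that carbonyl oxygen. The other is a benzene ring of the same six carbons.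

Two bonds are gone: C1-C6 breaks and C9-O10 breaks. No link appears between atoms that were unbonded on the left-hand side. O10-C6 rises to a double bond. C1-C5, C1-C7, C3-C9 and C9-C2 gain double-bond character, and C5-C3 and C7-C2 become bonds of the benzene ring.

The changed group stands on C2 on both sides. C2 itself has no bond that breaks; its bonds to C7 and C9 are among those that change. On the left-hand side the group is next to C9, which loses O10, and two bonds from C1, which loses C6. On the right-hand side its ring neighbours are C7, with the methyl group, and C9.

Which member has the lower, that is the more negative, reaction energy is said only for differences above 1.0 kcal/mol; one definition serves both members: right-hand side less left-hand side, taken between the separate, relaxed molecules of the two sides; the structures of reactants and products were optimised once, in the gas phase, and both media use them; the level B3LYP-D3(BJ)/def2-SVP and electronic energy are common to the four reaction energies.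

Taken in the gas phase, the reaction energy is -46.3 kcal/mol in the trifluoromethyl member's case and -44.9 kcal/mol in the methylthio member's; the two differ by 1.4 kcal/mol, with the trifluoromethyl member the lower.

In a conductor-like polarizable continuum model of toluene the reaction energy of the trifluoromethyl member is -44.5 kcal/mol and that of the methylthio member -43.7 kcal/mol, 0.8 kcal/mol from each other: no lower member is named.

The difference, the methylthio member's reaction energy less the trifluoromethyl member's, is itself a reaction energy: that of a formal exchange, the methylthio member's reaction run forwards and the trifluoromethyl member's run backwards.

The trifluoromethyl member's reaction energy shifts by +1.8 kcal/mol between the gas phase and the conductor-like model of toluene; the methylthio member's shifts by +1.2 kcal/mol; the difference reads +1.4 kcal/mol in the gas phase and +0.8 kcal/mol in the conductor-like model of toluene and so changes by 0.6 kcal/mol.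

In this class, where 329 pairs of 247 reactions are counted, one reaction energy shifts by 1.6 kcal/mol and a pair's difference by 0.1 kcal/mol (median sizes); in eight pairs out of ten the difference changes by 0.3 kcal/mol at most; ranking is possible in the gas phase for 250 pairs: in the conductor-like model of toluene the ranking comes out the same in 242, opposite in none, too close to call in 8; this pair is one of the pairs counted for the class.

If a further pair from the class is to be judged, carry the difference in the gas phase over unchanged; eight times out of ten the difference in the conductor-like model of toluene lies within 0.3 kcal/mol of that; in 242 of the 250 ranked pairs the lower member stays the same; single reaction energies are shifted at least twice as much, 1.6 kcal/mol against 0.1 kcal/mol in the median; whether the continuum model is right in itself, these counts do not say.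

For this pair the rule is off by 0.6 kcal/mol, a miss outside the 0.3 kcal/mol that covers eight pairs in ten; the ranking that can be given in the gas phase, with the trifluoromethyl member lower, is too close to call in the conductor-like model of toluene.

How often such an estimate holds was counted on some computed cases of the class; for further cases it may hold less often.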